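The part that moves is one single bond between two aromatic rings, and you meet that bond in each molecule below. The step, each time, is the passage of two linked aromatic rings through one plane. You will follow this step through three points, called before the turn, at the saddle point and after the turn. Behind both geometries and energies stands OrbMol v2, a neural network potential. Each ring has two edges beside the bond, and those edges have to pass each other, so keep your eye on them as you read each drawing.

Take `[c:5]1(-[c:8]2[c:6](ccc[cH:2]2)[CH2:4]C)[c:1]2c(c(c[cH:3]1)Cl)[nH]c(C(=O)NC[C@@H](C(O)=O)N)c2`, case A. Bond C8-C5 joins a benzene ring carrying an ethyl group to the benzene half of an indole. That indole carries a chlorine on its benzene half and, on its pyrrole half, an amide whose nitrogen leads into an amino acid chain. What sits beside the bond? Of the four atoms beside the axis of case A, C6 bears a methylene carbon, C2 bears a hydrogen, C1 belongs to a fused ring and C3 bears a hydrogen. Which atoms meet? In the flat form of case A C6 lines up with C3, and C2 with C1.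

Now look at `O=c1c2ccccc2[cH:10][c:17](-[c:12]2[c:9]([CH:16]=C)cc(OC)c[cH:15]2)[n:11]1[CH2:14]C=C`, case B. Bond C17-C12 joins an isoquinolone, with an allyl group on N11, to a benzene ring carrying a vinyl group and, opposite the bond, a methoxy group. Next to the axis of case B, C9 bears an alkene or imine carbon, C15 bears a hydrogen, N11 bears a methylene carbon and C10 bears a hydrogen. Going through the plane brings N11 of case B past C15 and C10 past C9. The group joined through C9-C16 of case B turns as well.

Then comes `[c:18]1([cH:21]c(-c2ccccc2)n[n:19]1[CH2:25]C[OH:20])-[c:26]1[c:24](c(OC)c(OC)c[cH:27]1)[OH:23]`, case C. Bond C18-C26 joins a pyrazole to a benzene ring. The pyrazole carries a phenyl group and, on N19, a hydroxyethyl chain, and the benzene ring carries a pair of neighbouring methoxy groups. Around C18-C26 of case C, C21 bears a hydrogen, N19 bears a methylene carbon, C27 bears a hydrogen and C24 bears a hydroxy group. At the transition state N19 of case C faces C27 and C21 faces C24.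

How do the barriers rank? The potential approximates ωB97M-V/def2-TZVPD. Take the molecules in the order you drew them, and read the ring angles and contacts alongside each energy. Barriers count from the starting form, in gas-phase electronic energy.

Your first figure is a climb of 16.0 kcal/mol to the saddle point for case A. Each barrier comes from one starting conformer only. The angle between the two ring planes of case A reads 0° at the saddle, against about 70° before the turn and about 70° after the turn. Where C6 of case A passes C3, the nearest approach is H4···H3 at 1.75 Å. The end of case A lies at 0.2 kcal/mol against the start, which counts as level.

Next you reach a climb of 22.8 kcal/mol to the saddle point for case B. The angle between the two ring planes of case B is about 80° before the turn, 12° in the transition structure and about 80° after the turn. On the edge where N11 of case B faces C15, the closest contact at the saddle point is H14···H15 at 1.86 Å. The end of case B lies at 0.9 kcal/mol against the start, which counts as level.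

The last drawing gives a climb of 8.5 kcal/mol to the saddle point for case C. The angle between the two ring planes of case C reads 5° at the saddle, against about 85° before the turn and about 55° after the turn. Where N19 of case C passes C27, the nearest approach is H25···H27 at 1.79 Å. In this molecule, follow the hydroxy hydrogen of the chain on N19 and the oxygen on C24 as well. Before the turn the distance H20···O23 of case C is 2.1 Å, at the saddle point 4.6 Å, after the turn 6.0 Å. The step of case C ends 1.5 kcal/mol above its start.

A single saddle point was computed for each molecule, and more may exist. Hold on to that limit as you return to your question. The barriers rise in the order case C, case A, case B. Now go back over the drawings and look beyond the atoms beside each bond, to the chains and rings further out. These molecules differ in more than the groups beside the axis.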